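The question is which bonds this step makes, between which labelled atoms, and what sits at those atoms. In `[N-:7]=[N+:1]=[O:5].C[C:2]#[C:9]Cc1ccccc1>>C[c:2]1[n:7][n:1][o:5][c:9]1Cc1ccccc1`, the alkyne carbon C2 carries a methyl group and the alkyne carbon C9 a benzyl group, whose methylene links C9 to a phenyl ring; neither carbon bears a hydrogen. The step drawn here, read from left to right, is a 1,3-dipolar cycloaddition of nitrous oxide to an alkyne. Nitrous oxide, `[N-:7]=[N+:1]=[O:5]`, is a chain of three atoms with N1 in the middle, N7 at one end and O5 at the other; as drawn, N7 holds the negative formal charge and N1 the positive one. The alkyne `C[C:2]#[C:9]Cc1ccccc1` contributes its two carbons C2 and C9. The product `C[c:2]1[n:7][n:1][o:5][c:9]1Cc1ccccc1` is a neutral ring of five atoms: two carbons, two nitrogens and one oxygen. Its ring runs C2, N7, N1, O5, C9 and back to C2. The new bonds are two: O5-C9 joins the oxygen end of the chain to the benzyl-bearing carbon, and N7-C2 joins the nitrogen end to the methyl-bearing carbon. No drawn bond breaks. C9-C2, a triple bond in the alkyne, drops to a double bond in the ring, and O5-N1 drops to a single bond. All energies are electronic energies in the gas phase; by reaction energy is meant the difference between the separate, relaxed molecules of the two sides; only the level of the energy changes: the geometries are those of B3LYP-D3(BJ)/def2-SVP. At M06-2X/def2-TZVP this step's reaction energy is -42.3 kcal/mol; at ωB97M-V/def2-TZVP it is -46.2 kcal/mol: a shift of -3.9 kcal/mol. Over 56 counted steps of this class, the same change of level shifts the reaction energy by -3.4 kcal/mol in the median, by -3.9 kcal/mol to -3.1 kcal/mol in eight of ten; among those counted, this step lies at the lower end of that span. On a further step of the class, take 3.4 kcal/mol off its reaction energy at M06-2X/def2-TZVP to estimate the one at ωB97M-V/def2-TZVP, give or take 0.5 kcal/mol, as far as that span reaches from the median; that margin is on the change of level alone. Applied to this step, the rule turns -42.3 kcal/mol into -45.7 kcal/mol (less 3.4 kcal/mol), where ωB97M-V/def2-TZVP gives -46.2 kcal/mol, 0.5 kcal/mol away, inside the margin.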